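A: Start with the groups in `COC(=O)[C@@:3]12C[C@@H](OC(C)=O)[C@@H:4]([CH:5]=[CH:6]1)[O:2][C:7]2=O>>COC(=O)[C:3]1=[CH:6][CH:5]=[CH:4][C@H](OC(C)=O)C1.O=[C:7]=[O:2]`. C3 carries the methyl ester group and is bonded to C7, the carbonyl carbon of the bridge. C4 carries the bridge oxygen O2, and its saturated ring neighbour bears the acetoxy group.

B: Which bonds have to change?

A: Two bonds break, C3-C7 and C4-O2. O2-C7 rises to a double bond in the carbon dioxide that leaves. C3-C6 and C5-C4 rise to double bonds in the ring, and C6-C5 drops to a single bond. The step drawn here, read from left to right, is a retro-Diels-Alder loss of carbon dioxide from the bicyclic adduct of a 2-pyrone and an alkene.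

B: What would one expect from the structures alone?

A: The forecaster reasoned that the ester group would delocalize the electron density developing at C3. The forecaster argued that release of the bicyclic cage, the stability of carbon dioxide and the new conjugated diene would drive the step. It thought that the loss of two sigma bonds would work against them. The forecaster concluded that this balance would give a moderate barrier and a downhill reaction energy.

B: So how high is the climb?

A: Energies are given in electronic energy at ωB97M-V/def2-TZVP//B3LYP-D3(BJ)/def2-SVP in the gas phase, unless something else is named, and a barrier is counted from the reactant at its lowest located minimum. The calculation gives a 36.5 kcal/mol barrier in electronic energy above the reactant at its lowest located minimum at ωB97M-V/def2-TZVP//B3LYP-D3(BJ)/def2-SVP in the gas phase. The blind forecast of 29.5 kcal/mol for the barrier in electronic energy above the reactant at its lowest located minimum at ωB97M-V/def2-TZVP//B3LYP-D3(BJ)/def2-SVP in the gas phase came out 7.0 kcal/mol too low.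

B: That is the bare electronic energy. What comes with the vibrations?

A: Next comes a 34.1 kcal/mol barrier in electronic energy with zero-point energy above the reactant at its lowest located minimum at ωB97M-V/def2-TZVP//B3LYP-D3(BJ)/def2-SVP in the gas phase. Thermal terms then bring a 34.5 kcal/mol barrier in enthalpy above the reactant at its lowest located minimum at ωB97M-V/def2-TZVP//B3LYP-D3(BJ)/def2-SVP in the gas phase.

B: And the free energy?

A: The harmonic treatment yields a 33.5 kcal/mol barrier in free energy (harmonic, 1 atm) above the reactant at its lowest located minimum at ωB97M-V/def2-TZVP//B3LYP-D3(BJ)/def2-SVP in the gas phase. Treating the low modes after Grimme yields a 33.6 kcal/mol barrier in free energy (low modes after Grimme, 1 atm) above the reactant at its lowest located minimum at ωB97M-V/def2-TZVP//B3LYP-D3(BJ)/def2-SVP in the gas phase.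

B: What does the standard state add?

A: A standard state is the reference concentration of dissolved species to which a free energy refers. On that reference, the harmonic route arrives at a 33.5 kcal/mol barrier in free energy (harmonic, 1 M) above the reactant at its lowest located minimum at ωB97M-V/def2-TZVP//B3LYP-D3(BJ)/def2-SVP in the gas phase. The Grimme route arrives at a 33.6 kcal/mol barrier in free energy (low modes after Grimme, 1 M) above the reactant at its lowest located minimum at ωB97M-V/def2-TZVP//B3LYP-D3(BJ)/def2-SVP in the gas phase.

B: Same geometries, other functionals?

A: The barrier in electronic energy above the reactant at its lowest located minimum in the gas phase, always with the saddle point and the minima on both sides as optimised at B3LYP-D3(BJ)/def2-SVP, comes to 29.6 kcal/mol at B3LYP-D3(BJ)/def2-SVP, 35.0 kcal/mol at PBE0-D3(BJ)/def2-SVP, 34.1 kcal/mol at ωB97X-D/6-311+G(d,p) and 36.5 kcal/mol at ωB97M-V/def2-TZVP.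

B: And each shift from the level of the geometry?

A: In the first comparison, in electronic energy in the gas phase, the change from B3LYP-D3(BJ)/def2-SVP to PBE0-D3(BJ)/def2-SVP//B3LYP-D3(BJ)/def2-SVP raises the barrier, counted from the reactant at its lowest located minimum, by 5.4 kcal/mol. In the second, in electronic energy in the gas phase, the change from B3LYP-D3(BJ)/def2-SVP to ωB97X-D/6-311+G(d,p)//B3LYP-D3(BJ)/def2-SVP raises the barrier, counted from the reactant at its lowest located minimum, by 4.5 kcal/mol.

B: Does a continuum around the molecule move it?

A: With the first medium, going from the gas phase to the SMD (solvation model based on density) continuum model of acetonitrile at B3LYP-D3(BJ)/def2-SVP, in electronic energy, moves the barrier, counted from the reactant at its lowest located minimum, by 0.7 kcal/mol, which counts as about the same. With the second, going from the gas phase to the SMD (solvation model based on density) continuum model of toluene at B3LYP-D3(BJ)/def2-SVP, in electronic energy, moves the barrier, counted from the reactant at its lowest located minimum, by 0.3 kcal/mol, which counts as about the same.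

B: Where does the step lead?

A: The path ends with a reaction energy of -10.2 kcal/mol in electronic energy between the minima at the two ends of the path at ωB97M-V/def2-TZVP//B3LYP-D3(BJ)/def2-SVP in the gas phase. The geometry's own level gives a reaction energy of -14.3 kcal/mol in electronic energy between the minima at the two ends of the path at B3LYP-D3(BJ)/def2-SVP in the gas phase. The separated molecules show a reaction energy of -6.6 kcal/mol in electronic energy between the separate, relaxed molecules of the two sides at ωB97M-V/def2-TZVP//B3LYP-D3(BJ)/def2-SVP in the gas phase. The blind forecast of -14.0 kcal/mol for the reaction energy in electronic energy between the separate, relaxed molecules of the two sides at ωB97M-V/def2-TZVP//B3LYP-D3(BJ)/def2-SVP in the gas phase came out 7.4 kcal/mol too low.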